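The 1,3-dioxolan-2-yl member is drawn as `O=[C:8]([CH:5]=[N+:9]=[N-:4])[CH2:1]C1OCCO1>>[N:4]#[N:9].O=[C:8]=[CH:5][CH2:1]C1OCCO1`, and the 4-pyridyl member as `O=[C:8]([CH:5]=[N+:9]=[N-:4])[CH2:1]c1ccncc1>>[N:4]#[N:9].O=[C:8]=[CH:5][CH2:1]c1ccncc1`.

The two reactions shown share their class: either one, taken from left to right as drawn, is a Wolff rearrangement.

The single change between the two structures is the group on C1: a 1,3-dioxolan-2-yl group in the 1,3-dioxolan-2-yl member, a 4-pyridyl group in the 4-pyridyl member. The 1,3-dioxolan-2-yl group is a saturated five-membered ring of three carbons and two oxygens, attached through the carbon between the two oxygens. The 4-pyridyl group is a six-membered ring holding one nitrogen, attached through the ring carbon opposite that nitrogen. The left-hand side of each reaction is one molecule, a diazo ketone: the carbonyl carbon C8 is bonded to C1 and to C5, and C5 carries a hydrogen and the diazo unit of N9 and N4. The right-hand side is two molecules: dinitrogen, made of N4 and N9, and a ketene, in which C8 is doubly bonded to its oxygen and to C5. In both reactions C1-C5 is a new bond, C1-C8 and C5-N9 are gone, C8-C5 rises to a double bond, and N9-N4 rises to a triple bond. The changed group stands directly on an atom whose bonds change: C1 is bonded to C8 on the left-hand side and to C5 on the right-hand side.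

Either member's reaction energy is a difference between the separate, relaxed molecules of the two sides: right-hand side less left-hand side; the structures of reactants and products were optimised once, at B3LYP-D3(BJ)/def2-SVP, and their harmonic frequencies come from that level too; reaction energies are ranked with their signs, the more negative being the lower, and not ranked at 1.0 kcal/mol or less apart; neither the level nor the medium changes: each number is a reaction energy at B3LYP-D3(BJ)/def2-SVP in the gas phase; in the free energies the temperature is 298.15 K and each molecule is an ideal gas at 1 atm; two product molecules have more free motion than the one reactant had, and only the free energy counts that gain of entropy.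

For the reaction energy in electronic energy the calculation returns -23.7 kcal/mol for the 1,3-dioxolan-2-yl member and -21.4 kcal/mol for the 4-pyridyl member, so that the 1,3-dioxolan-2-yl member lies 2.3 kcal/mol lower.

In free energy, -36.0 kcal/mol is computed as the reaction energy of the 1,3-dioxolan-2-yl member, -34.3 kcal/mol as that of the 4-pyridyl member, so that the 1,3-dioxolan-2-yl member lies 1.7 kcal/mol lower.

The difference, the 4-pyridyl member's reaction energy less the 1,3-dioxolan-2-yl member's, is itself a reaction energy: that of a formal exchange, the 4-pyridyl member's reaction run forwards and the 1,3-dioxolan-2-yl member's run backwards.

The 1,3-dioxolan-2-yl member's reaction energy shifts by -12.3 kcal/mol between electronic energy and free energy; the 4-pyridyl member's shifts by -12.9 kcal/mol; with its sign, the difference is +2.3 kcal/mol before and +1.7 kcal/mol after the change, 0.6 kcal/mol apart.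

Within the class (135 counted pairs from 108 reactions), the median sizes are 12.5 kcal/mol for the shift of a reaction energy and 0.4 kcal/mol for the change of a difference; in eight pairs out of ten the change stays at 0.7 kcal/mol or less; 63 pairs can be ranked in electronic energy, and in free energy the ranking is unchanged in 48, reversed in none and lost, as too close, in 15; this pair is one of the pairs counted for the class.

For one more pair from the class, carry the difference in electronic energy over unchanged; eight times out of ten the difference in free energy lies within 0.7 kcal/mol of that; in 48 of the 63 ranked pairs the lower member stays the same; one reaction energy alone shifts by 12.5 kcal/mol in the median, at least double the 0.4 kcal/mol of a difference; the counts compare one setting with the other and give no verdict on the harmonic treatment.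

In this pair the difference changes by 0.6 kcal/mol, within the rule's 0.7 kcal/mol; the ranking is the same both times: the 1,3-dioxolan-2-yl member lies lower in electronic energy and in free energy.

How often such an estimate holds was counted on some computed cases of the class; for further cases it may hold less often.

The electronic reaction energies are better taken from ωB97M-V/def2-TZVP, which on the same geometries gives -35.3 kcal/mol for the 1,3-dioxolan-2-yl member and -32.8 kcal/mol for the 4-pyridyl member.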